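Start with the drawing, and let your eye go to the groups at the reacting atoms: `CCC(=O)c1ccc([C:9]#[N+:3][S-:1])cc1.[CH:2]#[CH:5]>>CCC(=O)c1ccc(-[c:9]2[n:3][s:1][cH:5][cH:2]2)cc1`. The step drawn here, read from left to right, is a 1,3-dipolar cycloaddition of a nitrile sulfide to an alkyne.

What do you find on C9? It bears a benzene ring, and that ring carries a propanoyl group, a ketone with an ethyl chain, para to C9. Now follow the three atoms of the dipole in `CCC(=O)c1ccc([C:9]#[N+:3][S-:1])cc1`. C9 is triple-bonded to N3, N3 bears the formal positive charge, and S1, bonded to N3 at the end of the chain, bears the formal negative charge. You therefore have a carbon at one end of the dipole and a sulfur at the other.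

And the other reactant, `[CH:2]#[CH:5]`? It is acetylene itself: C2 and C5 are joined by a triple bond, each bears one hydrogen, and neither carries a substituent.

Which bonds must form? There are two. C9-C2 forms between the carbon end of the dipole and one alkyne carbon, and S1-C5 forms between the sulfur end and the other alkyne carbon. What becomes of the two triple bonds? Neither C9-N3 nor C2-C5 stays a triple bond as drawn, and each is a bond of the new ring in the product. Does anything leave? No, every atom of both reactants stands in the one product.

That product, `CCC(=O)c1ccc(-[c:9]2[cH:2][cH:5][s:1][n:3]2)cc1`, has a new five-membered ring of three carbons, a nitrogen and a sulfur. In it, C9 bears the benzene ring with its propanoyl group, S1 stands between N3 and C5, and C2 and C5 each bear their hydrogen.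

Counted from the separated molecules: electronic energies, gas phase, geometries from B3LYP-D3(BJ)/def2-SVP throughout. The barrier of this step: 11.5 kcal/mol at M06-2X/def2-TZVP; 10.1 kcal/mol at ωB97M-V/def2-TZVP; the move, -1.4 kcal/mol. In its class, 298 steps computed alike, the same change comes to -1.8 kcal/mol in the median and to between -2.5 kcal/mol and -1.2 kcal/mol in eight of ten: this step lies inside that span. What to allow for on a next step of this class computed alike: 0.7 kcal/mol around the barrier at M06-2X/def2-TZVP with the class's median added, as in eight of ten or more of these steps. For this step the sum is 9.7 kcal/mol and the barrier at ωB97M-V/def2-TZVP 10.1 kcal/mol: 0.4 kcal/mol apart, within the allowance.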